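`[CH:2]#[N+:3][CH2-:8].C[Si](C)(C)O[CH:6]=[CH2:4]>>C[Si](C)(C)O[C@H:6]1[CH2:8][N:3]=[CH:2][CH2:4]1`

`[CH:2]#[N+:3][CH2-:8].N#CC[CH:6]=[CH2:4]>>N#CC[C@@H:6]1[CH2:8][N:3]=[CH:2][CH2:4]1`

Read from left to right, both reactions drawn here are of one class: each is a 1,3-dipolar cycloaddition of a nitrile ylide to an alkene.

One thing changes between the two drawings: the group on C6 of the alkene. In the trimethylsiloxy member, C6 carries an oxygen, and that oxygen carries a silicon with three methyl groups. In the cyanomethyl member, C6 carries a methylene carbon, and that carbon carries a cyano group. The rest is shared. The ylide is the same in both: C2, a carbon with one hydrogen, is triple-bonded to N3, which has the formal positive charge, and N3 is bonded to C8, a methylene carbon with the formal negative charge. The alkene has C4, a terminal methylene carbon, double-bonded to C6, which holds one hydrogen and the varied group. Two bonds form in each reaction: C2-C4 and C8-C6. As drawn, none breaks. C4-C6 drops to a single bond, and the carbon-nitrogen triple bond of the ylide becomes a double bond. C6 is thus a reacting atom, and the varied group sits directly on an atom that gains a bond. Each product is a five-membered ring of C2, N3, C8, C6 and C4, with that carbon-nitrogen double bond in the ring and the varied group on C6.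

No structure is optimised anew in the solvent model: the geometries are the gas-phase ones; gaps of 1.0 kcal/mol or less are left uncalled; the barriers are given in electronic energy, all of them at B3LYP-D3(BJ)/def2-SVP; a barrier means, for both members, the height above the separated molecules. The trimethylsiloxy member's barrier stands at 7.7 kcal/mol and the cyanomethyl member's at 3.2 kcal/mol in the gas phase; between the two lies a gap of 4.5 kcal/mol, the cyanomethyl member being the lower. The trimethylsiloxy member comes to a barrier of 10.1 kcal/mol in a conductor-like polarizable continuum model of acetonitrile, the cyanomethyl member to one of 5.7 kcal/mol: the cyanomethyl member has the lower barrier, by 4.4 kcal/mol. Between the gas phase and the conductor-like model of acetonitrile the two barriers move by +2.4 kcal/mol (the trimethylsiloxy member) and +2.5 kcal/mol (the cyanomethyl member); taken as the cyanomethyl member's barrier less the trimethylsiloxy member's, the gap is -4.5 kcal/mol in the gas phase and -4.4 kcal/mol in the conductor-like model of acetonitrile, a move of 0.1 kcal/mol. Among 84 counted pairs that 96 reactions of the class form, a barrier's move has a median size of 1.9 kcal/mol, a gap's move one of 0.5 kcal/mol, and eight of ten gaps move by no more than 1.0 kcal/mol; of the 57 pairs whose gap is called in the gas phase, the order in the conductor-like model of acetonitrile is the same in 51, the reverse in none and too close to call in 6; this pair is one of those counted. With a further pair of the class in view, the gap in the conductor-like model of acetonitrile is usually found within 1.0 kcal/mol of the gap in the gas phase; a barrier by itself moves by 1.9 kcal/mol in the median, at least twice as far as a gap (0.5 kcal/mol); what is counted is what the change of medium does to a pair's gap, not the error of the continuum model. For this pair the gap's move is 0.1 kcal/mol: within the 1.0 kcal/mol that covers eight cases of ten; the order of the two holds, with the cyanomethyl member the lower in the gas phase as in the conductor-like model of acetonitrile.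

How often such an estimate holds was counted on some computed cases of the class; for further cases it may hold less often.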